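Cyclopropyl member: `C[C:1](=[CH2:2])[C:5](F)=[CH2:8].C1CC1[CH:9]=[O:7]>>C[C:1]1=[C:5](F)[CH2:8][O:7][C@H:9](C2CC2)[CH2:2]1`. Methyl member: `C[C:1](=[CH2:2])[C:5](F)=[CH2:8].C[CH:9]=[O:7]>>C[C:1]1=[C:5](F)[CH2:8][O:7][C@H:9](C)[CH2:2]1`. One class holds both reactions shown: taken from left to right as drawn, either one is a hetero-Diels-Alder reaction of a diene with a heterodienophile.

Same in both: the left-hand side holds one diene, a four-carbon chain with double bonds at C2-C1 and C5-C8, a methyl group on C1 and a fluorine on C5. Beside it stands a separate aldehyde, whose carbon C9 is double-bonded to O7. The right-hand side of each reaction is one molecule, built on a six-membered ring of C1, C5, C8, O7, C9 and C2, with a single oxygen in the ring. Two bonds form, C2-C9 and C8-O7, and these are the links between the two molecules of the left-hand side. C2-C1 drops to a single bond, C5-C8 drops to a single bond, and C9-O7 drops to a single bond. C1-C5 rises to a double bond. No atom is lost: the right-hand side holds every atom of the left.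

The one change from member to member is the group on C9: a cyclopropyl ring in the cyclopropyl member, a methyl group in the methyl member. On the left-hand side that group is attached to the aldehyde carbon; on the right-hand side it is attached to the ring atom between O7 and C2. On both sides it sits directly on an atom whose bonds change.

For both members the reaction energy is taken between the separate, relaxed molecules of the two sides, right-hand side less left-hand side; neither the kind of energy nor the level changes: each number is an electronic reaction energy at B3LYP-D3(BJ)/def2-SVP; the four numbers rest on the structures optimised in the gas phase; a difference of 1.0 kcal/mol or less is too close to call; above that, the lower reaction energy is the more negative or less positive one. In the gas phase the reaction energy of the cyclopropyl member is -22.8 kcal/mol and that of the methyl member -26.4 kcal/mol: a difference of 3.6 kcal/mol, and the methyl member lies lower. The cyclopropyl member has a reaction energy of -20.5 kcal/mol in a conductor-like polarizable continuum model of acetonitrile, the methyl member one of -23.3 kcal/mol, so that the methyl member lies 2.8 kcal/mol lower. Subtracting the cyclopropyl member's reaction energy from the methyl member's gives the energy of a formal exchange: the methyl member's reaction forwards, the cyclopropyl member's backwards. The shifts from the gas phase to the conductor-like model of acetonitrile are +2.3 kcal/mol (the cyclopropyl member) and +3.1 kcal/mol (the methyl member); the difference reads -3.6 kcal/mol in the gas phase and -2.8 kcal/mol in the conductor-like model of acetonitrile and so changes by 0.8 kcal/mol. For 479 pairs from 470 reactions of the class, the median sizes are 2.1 kcal/mol for the shift of a reaction energy and 0.6 kcal/mol for the change of a difference; in eight pairs out of ten the change stays at 1.3 kcal/mol or less; ranking is possible in the gas phase for 337 pairs: in the conductor-like model of acetonitrile the ranking comes out the same in 318, opposite in 1, too close to call in 18; this pair was itself counted. For a pair of the class that was not counted, the difference in the gas phase serves as the estimate in the conductor-like model of acetonitrile, to within 1.3 kcal/mol eight times out of ten; the ranking is kept in 318 of 337 ranked pairs; single reaction energies are shifted at least twice as much, 2.1 kcal/mol against 0.6 kcal/mol in the median; what is measured is the change of medium, not the error of the continuum model. Held against that rule, this pair's difference changes by 0.8 kcal/mol, within the rule's 1.3 kcal/mol; the methyl member stays the lower member, in the gas phase and in the conductor-like model of acetonitrile.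

How often such an estimate holds was counted on some computed cases of the class; for further cases it may hold less often.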